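Question: for the step `Fc1cccc([C:3]([C:7]2=[C:9]([CH3:5])CCC2)=[O:1])c1>>Fc1cccc(/[C:3](=[C:7]2\CCC[C:9]2=[CH2:5])[OH:1])c1`, which bonds change, how high is the barrier, and where on the path does the transition state lie?

Answer: C3 bears the carbonyl oxygen O1, the fluorophenyl ring and the ring carbon C7. C7 stands in a double bond to C9, and both of these atoms belong to the carbocycle. C9 bears the methyl carbon C5, and H5 is one of the hydrogens of that methyl group. The chain H5, C5, C9, C7, C3, O1 links the hydrogen that moves to the oxygen that takes it. H5-O1 forms and H5-C5 breaks. C5-C9 rises to a double bond and C7-C3 rises to a double bond, while C9-C7 drops to a single bond and C3-O1 drops to a single bond.

As drawn, from left to right, this step is a [1,5] sigmatropic shift of hydrogen from a methyl group, cis to the carbonyl group, to the oxygen of an enone or enal, giving a dienol.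

The forecaster argued that no acid or base would assist the transfer. It reasoned that the full cost of stretching the carbon-hydrogen bond would have to be paid. It expected the barrier to lie a bit below that of the all-carbon analogue, because the oxygen should accept hydrogen better. From the structures one would expect the dienol to lie above the ketone in energy, so the transition state should stand late, toward the product side. The forecaster thought that the carbon-hydrogen bond would be largely broken there and the oxygen-hydrogen bond largely formed. It reasoned that the stretch of H5-C5 would start the motion, so H5-C5 should change before H5-O1. It pictured the transfer and the electron reorganisation as one sweep with no plateau, so the path should run in one stage.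

Now the path itself. Unless something else is named, an energy here is an electronic energy at B3LYP-D3(BJ)/def2-SVP in the gas phase and a barrier is counted from the minimum at the reactant end of the path. By bond order is meant the Wiberg bond order in the IAO basis.

The atoms to watch are H5, C5 and O1. 8% of the way along the stretch of the path in which the bonds change, the electronic energy at B3LYP-D3(BJ)/def2-SVP in the gas phase lies 10.4 kcal/mol above the minimum at the reactant end of the path; H5-O1 measures 1.78 Å (bond order 0.06), H5-C5 measures 1.10 Å (0.86).

Where does the transition state lie? The transition state is reached at 44% of the stretch of the path in which the bonds change.

How high is that point? The calculation finds a 30.6 kcal/mol barrier at ωB97M-V/def2-TZVP//B3LYP-D3(BJ)/def2-SVP in the gas phase, in electronic energy, above the minimum at the reactant end of the path. Beside it stands a 27.1 kcal/mol barrier at B3LYP-D3(BJ)/def2-SVP in the gas phase, in electronic energy, above the minimum at the reactant end of the path. The blind forecast of 32.0 kcal/mol for the barrier in electronic energy above the minimum at the reactant end of the path at B3LYP-D3(BJ)/def2-SVP in the gas phase turned out 4.9 kcal/mol too high.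

On the position of that saddle point, the blind forecast that the transition state would be late does not hold: at the transition state the two forming and breaking bonds stand, on average, at 53% of their change in bond order; under 40% counts as early and over 60% as late, so it is central; the per cent of the stretch measures something else, the place on the way.

Do H5-C5 and H5-O1 change one after the other? H5-C5 reaches half of its change at 42% of the stretch of the path in which the bonds change, and H5-O1 reaches half of its change at 43% of that stretch. The blind forecast that H5-C5 would change before H5-O1 along the path stays open: the calculation does not settle it.

The forecast that the path would run in one stage holds: the path has a single stage.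

H5, C5 and O1 stand in view once more. 76% of the way along the stretch of the path in which the bonds change, the electronic energy at B3LYP-D3(BJ)/def2-SVP in the gas phase lies 17.7 kcal/mol above the minimum at the reactant end of the path; H5-O1 measures 0.99 Å (bond order 0.72), H5-C5 measures 1.73 Å (0.11).

At 76% of that stretch the path is not yet at its end: the energy there lies 6.6 kcal/mol above the minimum at the product end of the path. The calculation gives a reaction energy of 11.1 kcal/mol at B3LYP-D3(BJ)/def2-SVP in the gas phase, in electronic energy, between the minima at the two ends of the path.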